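`C[N+:2](=[CH2:4])[N-:8]C(=O)C(F)(F)F.C[CH:7]=[CH2:5]>>C[N:2]1[CH2:4][CH2:5][C@@H:7](C)[N:8]1C(=O)C(F)(F)F`

`C[N+:2](=[CH2:4])[N-:8]C(=O)C(F)(F)F.NC(=O)[CH:7]=[CH2:5]>>C[N:2]1[CH2:4][CH2:5][C@H:7](C(N)=O)[N:8]1C(=O)C(F)(F)F`

Read from left to right, both reactions drawn here are of one class: each is a 1,3-dipolar cycloaddition of an azomethine imine to an alkene.

A single group on C7 separates the two reactions: a methyl group in the methyl member, a carbamoyl group in the carbamoyl member. The group stands directly on a reacting atom: C7 is one end of a new bond. The alkene is propene in the methyl member and acrylamide in the carbamoyl member; in both, a double bond joins the methylene end C5 to C7, the carbon that bears the group. The other reactant is the same azomethine imine in both members. Its chain runs from the methylene carbon C4, double-bonded to N2, on to N8, single-bonded to N2. N2 bears a methyl group and a formal positive charge; N8 bears a trifluoroacetyl group and a formal negative charge. Two bonds form in both members: C4-C5 forms between the methylene ends of the two molecules, and N8-C7 forms between the negatively charged nitrogen and the substituted alkene carbon. No bond breaks as drawn: C4-N2 drops to a single bond, and C5-C7 drops to a single bond. Each product is a neutral, saturated five-membered ring with two adjacent nitrogen atoms, a pyrazolidine. Its ring runs N2, C4, C5, C7, N8 and back to N2. N2 keeps its methyl group, N8 its trifluoroacetyl group, and C7, now a stereocentre, the varied group.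

The kind of energy and the medium stay the same throughout: electronic energy, in the gas phase; a barrier means, for both members, the height above the separated molecules; two barriers that lie 1.0 kcal/mol or less apart count as too close to call; no structure is optimised anew for either level: the geometries are those of B3LYP-D3(BJ)/def2-SVP.

At M06-2X/def2-TZVP, the methyl member has a barrier of 9.9 kcal/mol and the carbamoyl member one of 6.2 kcal/mol; the carbamoyl member's is the lower by 3.7 kcal/mol.

The barriers at ωB97M-V/def2-TZVP are 9.5 kcal/mol for the methyl member and 5.9 kcal/mol for the carbamoyl member; the gap is 3.6 kcal/mol, and the lower barrier is the carbamoyl member's.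

With the change of level the methyl member's barrier moves by -0.4 kcal/mol and the carbamoyl member's by -0.3 kcal/mol; the carbamoyl member's barrier less the methyl member's makes a gap of -3.7 kcal/mol before the change and of -3.6 kcal/mol after, a move of 0.1 kcal/mol.

With 262 pairs of 305 reactions of this class counted, 0.7 kcal/mol is the median size of a barrier's move and 0.2 kcal/mol that of a gap's; eight of ten gaps move by 0.4 kcal/mol or less; of the 208 pairs whose gap is called at M06-2X/def2-TZVP, the order at ωB97M-V/def2-TZVP is the same in 200, the reverse in none and too close to call in 8; the class's count takes in this pair too.

As for a further pair of this class, the gap at ωB97M-V/def2-TZVP is usually found within 0.4 kcal/mol of the gap at M06-2X/def2-TZVP; the barriers themselves move at least twice as far: 0.7 kcal/mol in the median against 0.2 kcal/mol; the 0.4 kcal/mol comes from the spread of the gaps' moves and says nothing of the error of either level.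

For this pair the gap's move is 0.1 kcal/mol: within the 0.4 kcal/mol that covers eight cases of ten; the pair's order holds: the carbamoyl member has the lower barrier at M06-2X/def2-TZVP and at ωB97M-V/def2-TZVP.

How often such an estimate holds was counted on some computed cases of the class; for further cases it may hold less often.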